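On seeing `[H]/[N:3]=[CH:8]/[CH:9](O)[CH:4](NN)[OH:2]`, the forecaster thought of a fragmentation through a ring of six reacting atoms. The drawn structures show what has to happen. H2 sits on O2 and must end on the imine nitrogen N3, so O2-H2 breaks and N3-H2 forms. The bond C4-C9 breaks, and the molecule parts into `NNC=O` and `N/C=C\O`.

How high should the barrier be? The forecaster reasoned that the heteroatoms on both carbons of the breaking bond would ease the cleavage. It reasoned that the move of the hydrogen from oxygen to nitrogen would be a favourable shift. It also expected the hydrazino group on C4 to support the carbonyl group as it appears. Against this, the forecaster argued that a strong carbon-carbon single bond would have to be given up. It expected no marked drive from the energy of the reaction, and so it guessed that the barrier would remain a costly one.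

What should the saddle point look like? The forecaster pictured the carbon-carbon bond as stretched beyond a single bond but still holding. It expected the hydrogen to lie roughly midway between oxygen and nitrogen. Since the forecaster judged both events to be about equally advanced, and since it assumed no strong drive either way, it concluded that the transition state would be central.

Now the geometry of the calculation. The path starts with O2-H2 measuring 0.98 Å at the reactant end of the path and C4-C9 measuring 1.55 Å. At the saddle point the calculation gives 1.15 Å for N3-H2 and 1.40 Å for O2-H2 and 1.84 Å for C4-C9 at the transition state.

How far has each bond come? A convention is needed for that question: by bond order is meant the Wiberg bond order in the IAO basis, by charge the IAO charge, at B3LYP-D3(BJ)/def2-SVP. For the hydrogen's new bond, N3-H2 has made 63% of its change in bond order at the transition state. For its old bond, O2-H2 has made 63% of its change in bond order. For the carbon skeleton, C4-C9 has made 34% of its change in bond order. The move of the hydrogen is thus ahead of the carbon-carbon cleavage, whereas the forecaster had judged the two to be about equally advanced. Over the whole ring, on average the three forming and breaking bonds stand at 53% of their change in bond order, and along the path the bonds change in one stage.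

What does the climb cost? A word on the energies: barriers are counted from the minimum at the reactant end of the path; unless something else is named they are given in electronic energy, in the gas phase, at M06-2X/def2-TZVP//B3LYP-D3(BJ)/def2-SVP. The calculation gives a barrier of 29.8 kcal/mol in electronic energy above the minimum at the reactant end of the path at M06-2X/def2-TZVP//B3LYP-D3(BJ)/def2-SVP in the gas phase. For the step as a whole it gives a reaction energy of -10.4 kcal/mol in electronic energy between the minima at the two ends of the path at M06-2X/def2-TZVP//B3LYP-D3(BJ)/def2-SVP in the gas phase.

The guesses can now be taken one at a time. On the height of the climb, the blind forecast of 38.0 kcal/mol for the barrier in electronic energy above the minimum at the reactant end of the path at M06-2X/def2-TZVP//B3LYP-D3(BJ)/def2-SVP in the gas phase came out 8.2 kcal/mol too high.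

On the hydrogen's distance from the oxygen that it leaves, the blind forecast of 1.25 Å for O2-H2 at the transition state came out 0.15 Å too short, which counts as a hit.

On the stretch of the carbon skeleton, the forecast of 2.10 Å for C4-C9 came out 0.26 Å too long.

On the place of the saddle point along the path, the blind forecast that the transition state would be central holds: the saddle point is central.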